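Here is the problem as it is set. We are given the step `CC(N)[N+:5](O)([O-:2])[CH2:3]C>>CC(N)[N:5](O)[O:2][CH2:3]C`, in which an ethyl group changes its place within one molecule. What barrier does the calculation give for it, and what reaction energy? The convention in which we want the answer is this: the level is B3LYP-D3/TZVP in the gas phase and the energies are given in electronic energy, unless something else is named; a barrier is counted from the reactant as the data set optimised it on its own. The energies are the RGD1 data set's own, at B3LYP-D3/TZVP; the set assigned the saddle point to this reaction with a trained classifier and reports no path followed from it at a DFT level; bond orders and charges are ours, at B3LYP-D3(BJ)/def2-SVP on the data set's geometries. The data set lists this step in the opposite direction: the side told here as the reactant is the one that it lists as the product, and the barrier told here is counted from the data set's own energies of the saddle point and of that side.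

Let us read the structures. In the reactant `C[CH2:3][N+:5]([O-:2])(O)C(C)N` the nitrogen N5 carries four substituents: the oxide oxygen O2, a hydroxy group, the methylene carbon C3 of the ethyl group, and a carbon that bears a methyl group and an amino group. N5 has a formal positive charge and O2 a formal negative one. In the product `C[CH2:3][O:2][N:5](O)C(C)N` neither formal charge is drawn, N5 has three substituents, and the ethyl group hangs on O2. Only two bonds differ between the two drawings. C3-N5 breaks. C3-O2 forms. The bond between N5 and O2 is drawn single on both sides, so the three reacting atoms C3, N5 and O2 make a ring of three atoms at the saddle point, with the methylene carbon bridging its two neighbours.

What would we say about that bridge with no computer at hand? The forecaster pictured a fairly symmetric bridge, with both bonds to the migrating carbon expected to be partial at once. It reasoned that the forming bond should be slightly the shorter of the two, since oxygen was thought to be a bit smaller than nitrogen. The calculation gives a saddle point with C3-N5 at 1.94 Å and C3-O2 at 1.97 Å at the transition state. On the breaking bond: the forecast of 2.05 Å for C3-N5 came out 0.11 Å too long, which counts as a hit. On the forming bond: the forecast of 1.98 Å for C3-O2 came out 0.01 Å too long, which counts as a hit.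

Lengths say where the atoms sit; we also want to know what is left of the bonding. For that we need one definition: by bond order is meant the Wiberg bond order in the IAO basis, by charge the IAO charge, at B3LYP-D3(BJ)/def2-SVP on the data set's geometries. The calculation gives a bond order of 0.41 for C3-N5 at the transition state and a bond order of 0.35 for C3-O2. On how far each has come: C3-N5 has made 55% of its change in bond order, and C3-O2 has made 32% of its change in bond order. As for the position of the saddle point between the two sides, on average the two forming and breaking bonds stand at 44% of their change in bond order, and this is a central transition state. The charges on the three ring atoms come next: the calculation finds N5 with a charge of 0.15 e at the transition state, C3 with a charge of 0.00 e and O2 with a charge of -0.58 e.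

Now the height. The forecaster reasoned that the oxide oxygen should be a good nucleophile. It thought that the hydroxy group on the same nitrogen would weaken the bond to the ethyl group and help it depart. Against that, the forecaster argued that a plain primary carbon could not stabilise much positive or radical character, so the shift was expected to keep a real cost. For this step the calculation gives a barrier of 62.4 kcal/mol in electronic energy at B3LYP-D3/TZVP in the gas phase (above the reactant as the data set optimised it on its own). On the barrier: the blind forecast of 33.0 kcal/mol for the barrier in electronic energy at B3LYP-D3/TZVP in the gas phase (above the reactant as the data set optimised it on its own) came out 29.4 kcal/mol too low.

Two energies remain, and both compare the drawings we began with. Between the two sides the calculation gives a -5.2 kcal/mol reaction energy in electronic energy at B3LYP-D3/TZVP in the gas phase (between the molecules of the two sides, each as the data set optimised it on its own). For the way back, from the ethoxy compound to the oxide, it gives a reverse barrier in electronic energy at B3LYP-D3/TZVP in the gas phase (above the product as the data set optimised it on its own) that comes to 67.6 kcal/mol.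

Answer: a barrier of 62.4 kcal/mol in electronic energy at B3LYP-D3/TZVP in the gas phase (above the reactant as the data set optimised it on its own); a reaction energy of -5.2 kcal/mol in electronic energy at B3LYP-D3/TZVP in the gas phase (between the molecules of the two sides, each as the data set optimised it on its own).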